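`C[C:9]#[N+:6][CH2-:2].CC(C)(C)[C:5]#[CH:4]>>CC(C)(C)[C:5]1=[CH:4][CH2:2][N:6]=[C:9]1C`

`C[C:9]#[N+:6][CH2-:2].O=[N+]([O-])c1ccc([C:5]#[CH:4])cc1>>C[C:9]1=[N:6][CH2:2][CH:4]=[C:5]1c1ccc([N+](=O)[O-])cc1`

As drawn, from left to right, either reaction is a 1,3-dipolar cycloaddition of a nitrile ylide to an alkyne.

The single change between the two structures is the group on C5 of the alkyne: a tert-butyl group in the tert-butyl member, a 4-nitrophenyl group in the 4-nitrophenyl member. In the tert-butyl member, C5 is bonded to the central quaternary carbon of that group. In the 4-nitrophenyl member, C5 is bonded to a carbon of the benzene ring, and the nitro group stands on the ring carbon opposite. Each alkyne is terminal, with C4 carrying a hydrogen atom and joined to C5 by a triple bond. The nitrile ylide is the same molecule in both reactions. Its methyl group stands on C9, C9 is triply bonded to N6, and N6 is singly bonded to the methylene carbon C2. The formal positive charge lies on N6 and the formal negative charge on C2. Two bonds form in each reaction, C9-C5 and C2-C4, and none is drawn as breaking. C5-C4 is drawn triple in the alkyne and double in the product. The changed group therefore stands directly on an atom at which a new bond forms. Each product is a five-membered ring containing one nitrogen atom. In that ring, C2 is a methylene carbon, C9 keeps its methyl group and is doubly bonded to N6, and C5 keeps the changed group.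

Which barrier is the lower is said only for gaps over 1.0 kcal/mol; the geometries come from B3LYP-D3(BJ)/def2-SVP for both levels; a barrier means, for both members, the height above the separated molecules; electronic energy and the gas phase apply to every barrier here. The barriers at M06-2X/def2-TZVP are 9.0 kcal/mol for the tert-butyl member and 4.8 kcal/mol for the 4-nitrophenyl member, a gap of 4.2 kcal/mol with the 4-nitrophenyl member as the lower. At ωB97M-V/def2-TZVP, the tert-butyl member has a barrier of 8.5 kcal/mol and the 4-nitrophenyl member one of 5.2 kcal/mol; the 4-nitrophenyl member's is the lower by 3.3 kcal/mol. The tert-butyl member's barrier moves by -0.5 kcal/mol from M06-2X/def2-TZVP to ωB97M-V/def2-TZVP, the 4-nitrophenyl member's by +0.4 kcal/mol; taken as the 4-nitrophenyl member's barrier less the tert-butyl member's, the gap is -4.2 kcal/mol at M06-2X/def2-TZVP and -3.3 kcal/mol at ωB97M-V/def2-TZVP, a move of 0.9 kcal/mol. Across 218 counted pairs of 239 reactions in this class, a single barrier moves by a median of 0.4 kcal/mol, the gap of a pair by a median of 0.2 kcal/mol, signs left aside; eight of ten gaps stay within 0.3 kcal/mol; 131 of the pairs have a gap that is called at M06-2X/def2-TZVP: at ωB97M-V/def2-TZVP the order is kept in 126 of these, turned round in none and too close to call in 5; this pair is one of those counted. If a further pair of this class is in question, the gap at M06-2X/def2-TZVP stands for the gap at ωB97M-V/def2-TZVP, give or take 0.3 kcal/mol in eight cases of ten; against a gap's 0.2 kcal/mol, a barrier's own median move is 0.4 kcal/mol: twice as much or more; what is counted is what the change of level does to a pair's gap, not the error of either level. The gap of this pair moves by 0.9 kcal/mol, which lies beyond the 0.3 kcal/mol that covers eight cases of ten; the 4-nitrophenyl member has the lower barrier at M06-2X/def2-TZVP and at ωB97M-V/def2-TZVP alike: the order holds.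

How often such an estimate holds was counted on some computed cases of the class; for further cases it may hold less often.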